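Looking at `c1(C(=O)/[CH:3]=[CH:6]/c2ccc(O)cc2)ccncc1.[CH:2]1C[CH:8]=[CH:7][CH:9]=1.c1ccc(Nc2c(=O)c(=O)c2Nc2ccccc2)cc1>>O=C(c1ccncc1)[C@@H:3]1[C@@H:6](c2ccc(cc2)O)[C@H:8]2C[C@@H:2]1[CH:9]=[CH:7]2.c1cc(ccc1)Nc1c(c(c1Nc1ccccc1)=O)=O`, the forecaster thought that the cyclopentadiene would be the electron-rich partner and that the alkene C3-C6 would accept from it. It reasoned that the two nitrogen-hydrogen groups of the diphenylsquaramide would reach the ketone oxygen in a weak contact and would lower the acceptor orbital of the alkene.

As drawn, the step is a Diels-Alder reaction of an unsaturated carbonyl compound with a thiourea or squaramide beside it. Between the drawn structures, C6-C8 and C3-C2 form; C3-C6, C8-C7 and C9-C2 drop to single bonds; C7-C9 becomes double.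

Which of the two new bonds should be the shorter at the saddle point? The forecaster reasoned that the ketone with its electron-poor pyridyl ring would polarise the alkene and make C6 the electrophilic end. C6-C8 should therefore be the shorter bond, and C3-C2 should be the longer one. The forecaster expected the weak contact from the diphenylsquaramide to widen this difference. It argued that the hydroxyphenyl group on C6 would push electron density into the alkene and would cost conjugation as C6 pyramidalised. These effects should keep the difference moderate.

What should the barrier be? The forecaster argued that the aryl group on C6 would raise the barrier by disrupting conjugation. It thought that the weak contact from the diphenylsquaramide would lower the barrier. The forecaster concluded with one length for each new bond and one value for the barrier.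

The geometries and energies rest on the neural network potential OrbMol v2. The potential stands in for ωB97M-V in def2-TZVPD. Energies and geometries both include a correction from a small network taught on similar steps at the potential's target DFT level. Gas-phase electronic energy is meant, measured from the reactant-side minimum; at the reactant end the molecules lie together as one complex.

What is the barrier? For this step the calculation shows a barrier that comes to 17.4 kcal/mol. The blind guess of 17.0 kcal/mol for the barrier lay 0.4 kcal/mol too low. Just one starting conformer and arrangement of the partners was followed.

And the energy of the whole step? The computation yields a -15.0 kcal/mol reaction energy between the minima at either end, where the products stay together as one complex.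

Now the bonds at the saddle point. GFN2-xTB provided the Wiberg bond orders. The two new bonds show C6-C8 with a bond order of 0.45 at the saddle point and C3-C2 with a bond order of 0.20. The alkene of the substrate shows C3-C6 with a bond order of 1.33. Within the cyclopentadiene stand C8-C7 with a bond order of 1.37, C7-C9 with a bond order of 1.41 and C9-C2 with a bond order of 1.50.

What do the distances say? The optimised structures have a C6-C8 length of 1.57 Å at the path's product end and C3-C2 measuring 1.58 Å at the end of the path.

The saddle point comes next. Its geometry has a C6-C8 length of 1.99 Å in the transition state. The guess of 2.10 Å for C6-C8 proved 0.11 Å too long.

One new bond remains. The same geometry has C3-C2 measuring 2.44 Å in the transition structure. The guess of 2.52 Å for C3-C2 was 0.08 Å too long. Not drawn is a hydrogen bond at all three points, from a hydrogen on nitrogen of the diphenylsquaramide to a carbonyl oxygen. The drawing leaves out a hydrogen bond from another hydrogen on nitrogen of the diphenylsquaramide to a carbonyl oxygen, present at all three points. The carbonyl group on the alkene lies under the diene (endo), and the other approach is not told here.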